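The forecaster could see the two drawn structures, the reactant `C=C(C(C)=O)/C(O)=C\O` and the product `C=C1C(C)(O)C1(O)C=O`, along with the bonds that change. No energy, no distance and no geometry of the saddle point was available to it.

What do the structures alone say? With labels the step is `C=C([C:4](C)=[O:2])/[C:5](O)=[CH:3]\[OH:6]>>C=C1[C:4](C)([OH:2])[C:5]1(O)[CH:3]=[O:6]`. C5-C4 forms, and a three-membered ring closes through the carbon that bears the methylene group. O2-H6 forms and O6-H6 breaks, so the hydroxyl hydrogen H6 passes from O6 to the ketone oxygen O2. C5-C3 drops to a single bond, C3-O6 rises to a double bond, and C4-O2 drops to a single bond. The reacting atoms C4, O2, H6, O6, C3 and C5 make up a ring of six.

How did the forecaster get from there to a barrier? The forecaster reasoned that a six-membered arrangement for the hydrogen shift would be acceptable on its own. It thought that closing a cyclopropane would be the costly part. The forecaster argued that the conjugated reactant would have to twist to bring C5 to the carbonyl carbon C4. It reasoned that the product would give up conjugation and take on a small ring, so the step should run uphill and the barrier should be high.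

Where would the saddle point lie? The forecaster concluded that an uphill step should have a late transition state. It expected H6 to sit close to O2 by then, and it expected O6-H6 to be stretched but still within reach of a partial bond.

How high is the barrier in the calculation? A word on conventions: barriers are counted from the minimum at the reactant end of the path; unless something else is named they are given in electronic energy, in the gas phase, at ωB97M-V/def2-TZVP//B3LYP-D3(BJ)/def2-SVP. The calculation gives a barrier of 32.0 kcal/mol in electronic energy above the minimum at the reactant end of the path at B3LYP-D3(BJ)/def2-SVP in the gas phase. A second functional on the same geometries gives a barrier of 31.3 kcal/mol in electronic energy above the minimum at the reactant end of the path at M06-2X/def2-TZVP//B3LYP-D3(BJ)/def2-SVP in the gas phase. The third gives a barrier of 30.3 kcal/mol in electronic energy above the minimum at the reactant end of the path at ωB97M-V/def2-TZVP//B3LYP-D3(BJ)/def2-SVP in the gas phase. On this barrier, the blind forecast of 45.0 kcal/mol for the barrier in electronic energy above the minimum at the reactant end of the path at ωB97M-V/def2-TZVP//B3LYP-D3(BJ)/def2-SVP in the gas phase was 14.7 kcal/mol too high.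

Where is the hydrogen at the saddle point? On the side of the receiving oxygen the calculation gives an O2-H6 distance of 1.01 Å at the transition state, beside an O2-H6 distance of 0.98 Å at the product end of the path. On this distance, the blind forecast of 1.12 Å for O2-H6 at the transition state was 0.11 Å too long, which counts as a hit.

What remains of the bond that H6 leaves? The calculation starts from an O6-H6 distance of 0.99 Å at the reactant end of the path and gives an O6-H6 distance of 1.63 Å at the transition state. On this distance, the forecast of 1.32 Å for O6-H6 was 0.31 Å too short.

How far have the three bonds come? Here by bond order is meant the Wiberg bond order in the IAO basis, by charge the IAO charge, at B3LYP-D3(BJ)/def2-SVP. For the two bonds to hydrogen the calculation finds that O2-H6 has covered 87% of the way to its product bond order at the transition state and that O6-H6 has covered 88% of the way to its product bond order. For the ring-closing bond it finds that C5-C4 has covered 63% of the way to its product bond order, with a C5-C4 distance of 1.90 Å. Over all three, the three forming and breaking bonds have made 79% of their change in bond order on average. On the position of the saddle point, the blind forecast that the transition state would be late holds: the saddle point is late.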